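Student: How hard is it for this ring to lose dihydrogen, `Fc1cc(F)cc([C@H:4]2O[CH2:6][CH:5]=[CH:8]2)c1>>Fc1cc(F)cc(-[c:4]2o[cH:6][cH:5][cH:8]2)c1.[H][H]`?

Tutor: A forecaster saw only these structures and thought the step would be difficult. The step drawn here, read from left to right, is a loss of dihydrogen from a five-membered ring (a 1,4-elimination across the ring). Before we follow that thought, let us read the drawing slowly. The ring has five members: C4, the oxygen, C6, C5 and C8. C4 carries H4 and the difluorophenyl group, C6 carries H6, and the ring oxygen is bonded to both of these carbons. C8 and C5 share the double bond of the ring. Going to the product, H4-C4 and C6-H6 break and H4-H6 forms. C4-C8 and C5-C6 each rise to a double bond, and C8-C5 drops to a single bond.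

Now back to the forecaster and its worry. The forecaster reasoned that a strong bond between the two hydrogens must be built from atoms that begin far apart. Both carbon-hydrogen bonds would have to stretch substantially before that new bond gains much strength. The forecaster reasoned that the difluorophenyl group could spread out electron deficiency or radical character at C4 as H4 departs. H4-C4 should therefore be slightly longer than C6-H6 at the saddle point. The forecaster reasoned that a ring gains less on becoming furan than on becoming benzene, so the two sides should be roughly level in energy. The saddle point should then sit near the middle of the path. From all this the forecaster guessed a figure for the barrier and a length for each of the two breaking bonds.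

Now we can turn to the calculation, taking your question about the height of the climb before anything else. The level is ωB97M-V/def2-TZVP//B3LYP-D3(BJ)/def2-SVP in the gas phase and the energies are given in electronic energy, unless something else is named; a barrier is counted from the reactant at its lowest located minimum. For the climb to the saddle point, the barrier in electronic energy above the reactant at its lowest located minimum in the gas phase, always with the saddle point and the minima on both sides as optimised at B3LYP-D3(BJ)/def2-SVP, comes to 48.7 kcal/mol at B3LYP-D3(BJ)/def2-SVP, 51.9 kcal/mol at B3LYP-D3(BJ)/6-31G(d), 53.9 kcal/mol at M06-2X/6-311+G(d,p), 48.4 kcal/mol at PBE0-D3(BJ)/def2-TZVP and 52.3 kcal/mol at ωB97M-V/def2-TZVP. The blind forecast of 50.0 kcal/mol for the barrier in electronic energy above the reactant at its lowest located minimum at ωB97M-V/def2-TZVP//B3LYP-D3(BJ)/def2-SVP in the gas phase came out 2.3 kcal/mol too low.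

You may ask what a surrounding continuum does to that climb. Going from the gas phase to the SMD (solvation model based on density) continuum model of acetonitrile at B3LYP-D3(BJ)/def2-SVP, in electronic energy, moves the barrier, counted from the reactant at its lowest located minimum, by 0.6 kcal/mol, which counts as about the same. Likewise, going from the gas phase to the SMD (solvation model based on density) continuum model of toluene at B3LYP-D3(BJ)/def2-SVP, in electronic energy, moves the barrier, counted from the reactant at its lowest located minimum, by 0.4 kcal/mol, which counts as about the same.

Next comes the geometry, one bond at a time. For the bond to H4, the optimised structures have an H4-C4 distance of 1.11 Å at the reactant end of the path and an H4-C4 distance of 1.52 Å at the transition state. The forecast of 1.50 Å for H4-C4 came out 0.02 Å too short, which counts as a hit. The bond to H6 is the partner across the ring, and there the optimised structures have a C6-H6 distance of 1.11 Å at the reactant end of the path and a C6-H6 distance of 1.46 Å at the transition state. The forecast of 1.42 Å for C6-H6 came out 0.04 Å too short, which counts as a hit. Side by side, C6-H6 at the transition state, 1.46 Å, is shorter than H4-C4, 1.52 Å. Between the two hydrogens, the path has an H4-H6 distance of 1.07 Å at the transition state and an H4-H6 distance of 0.76 Å at the product end of the path.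

Distances alone leave open how far each bond has come, so we need one more measure. Bond orders are Wiberg bond orders in the IAO basis and charges are IAO charges, at B3LYP-D3(BJ)/def2-SVP. Around the two hydrogens, the saddle point shows a bond order of 0.40 for H4-H6 at the transition state, a bond order of 0.45 for H4-C4 and a bond order of 0.49 for C6-H6. The bond order of H4-C4 at the transition state, 0.45, and that of C6-H6, 0.49, are about the same. Inside the ring, the same structure shows a bond order of 1.20 for C4-C8 at the transition state, a bond order of 1.22 for C5-C6 and a bond order of 1.65 for C8-C5.

The hydrogens also carry charges worth a glance. The calculation assigns H4 with a charge of 0.13 e at the reactant end of the path and H4 with a charge of 0.00 e at the transition state. Its partner atom has H6 with a charge of 0.13 e at the reactant end of the path and H6 with a charge of 0.02 e at the transition state.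

How does the path run, then? The path has a single stage, and along the path H4-C4 and C6-H6 change together. Where does the saddle point stand along it? H4-C4 has made 51% of its change in bond order at the transition state, and C6-H6 has made 47% of its change in bond order. H4-H6 has made 40% of its change in bond order. At the transition state, H4-C4 and C6-H6 are about equally far along. The three forming and breaking bonds have made 46% of their change in bond order on average at the transition state. The blind forecast that the transition state would be central holds: the saddle point is central.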